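`COC[C:4](COC)=[S+:9][O-:3].C[C:7]#[C:6]Br`

Let us start at the whiteboard with the ring of five atoms in which the bonds change: C4, S9 and O3 from one partner, C6 and C7 from the other. Here is the reaction as drawn: `COC[C:4](COC)=[S+:9][O-:3].C[C:7]#[C:6]Br>>COC[C:4]1(COC)[S:9][O:3][C:6](Br)=[C:7]1C`. The step drawn here, read from left to right, is a 1,3-dipolar cycloaddition of a sulfine (a thiocarbonyl oxide) to an alkyne.

We read the left side together. In the sulfine, C4 carries two methoxymethyl arms and is drawn double to S9. S9 bears the formal plus charge, and O3, bonded to S9, bears the formal minus charge. In the alkyne, C6 carries the bromine, C7 carries a methyl group, and the two are drawn with a triple bond between them.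

Now the right side. Two bonds form: C4-C7 and O3-C6. C4-S9 drops to a single bond. C7-C6 is drawn double there, and S9-O3 is drawn single on both sides. The formal charges are gone, and the drawn product holds a five-membered ring. Going round it we meet C4, S9, O3, C6 and C7 in turn. Let us tick off the neighbours atom by atom. C4 ends up bonded to S9, C7 and the two arms. C7 has C4, C6 and its methyl carbon. C6 has C7, O3 and the bromine. O3 has S9 and C6, and S9 has C4 and O3. The methoxy oxygens of the arms take part in no drawn bond change.

We now walk the path from the reactant end. What follows is electronic energy at B3LYP-D3(BJ)/def2-SVP in the gas phase wherever nothing else is named, with each barrier counted from the complex of the two partners. The bond orders are of Wiberg's kind, in the IAO basis and the charges are IAO charges.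

Let us look at C4 and C7, and at O3 and C6. 3% into the stretch of the path in which the bonds change, the electronic energy at B3LYP-D3(BJ)/def2-SVP in the gas phase stands at 12.5 kcal/mol above the complex of the two partners; C4-C7 is 2.64 Å long (bond order 0.06), O3-C6 is 2.58 Å long (0.06).

Where does the transition state lie? The transition state comes at 37% of the stretch of the path in which the bonds change, and judged by how far the bond changes have come, the transition state is early. Along the path the bonds change in one stage.

How high does it stand? The calculation gives a barrier in electronic energy above the complex of the two partners at B3LYP-D3(BJ)/def2-SVP in the gas phase that comes to 20.3 kcal/mol. Beside that stands a barrier in electronic energy above the complex of the two partners at ωB97M-V/def2-TZVP//B3LYP-D3(BJ)/def2-SVP in the gas phase that comes to 28.0 kcal/mol.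

We look once more at C4 and C7, and at O3 and C6. 74% into the stretch of the path in which the bonds change, the electronic energy at B3LYP-D3(BJ)/def2-SVP in the gas phase stands at 5.2 kcal/mol below the complex of the two partners; C4-C7 is 1.82 Å long (bond order 0.80), O3-C6 is 1.75 Å long (0.76).

The point at 74% of that stretch is not the path's end: its energy stands 50.6 kcal/mol above the minimum at the product end of the path. Next comes a reaction energy of -55.8 kcal/mol in electronic energy between the minima at the two ends of the path at B3LYP-D3(BJ)/def2-SVP in the gas phase. A basis as small as def2-SVP describes oxidised sulfur poorly. B3LYP-D3(BJ)/def2-SVP puts this step's reaction energy too low: on the same geometries ωB97M-V/def2-TZVP gives -48.5 kcal/mol.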